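At the sight of `C[CH:2]=[N+:6]=[N-:5].CC(C)(C)C[C:7]#[CH:3]>>CC(C)(C)C[C:7]1=[CH:3][C@H:2](C)[N:6]=[N:5]1` the forecaster thought about the alkyne and its plain alkyl substituent. As drawn, from left to right, this step is a 1,3-dipolar cycloaddition of a diazo compound to an alkyne. Partner A is `C[CH:2]=[N+:6]=[N-:5]`, which bears C2, N5 and N6, and partner B is `[CH:3]#[C:7]CC(C)(C)C`, which bears C3 and C7.

Read off the drawing, C2 carries a methyl group and a hydrogen and is joined to N6, which is joined in turn to the terminal nitrogen N5. C3 is the terminal carbon of the triple bond and carries a hydrogen, while C7 carries the neopentyl group through its methylene end. Two bonds form, C2-C3 and N5-C7. C2-N6 drops to a single bond. C3-C7 is drawn triple in partner B and double in the product. The product is a five-membered ring of C2, C3, C7, N5 and N6, and C2 is the one saturated atom of that ring.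

The forecaster reasoned that an alkyne with alkyl substitution alone had no strong electronic activation. It reasoned that the methyl group on C2 would raise the filled orbital of the diazo compound and help the carbon-carbon interaction. That methyl group should also add slight hindrance, and the neopentyl group should add hindrance at C7. From these thoughts one would expect a barrier of the ordinary kind for an unactivated alkyne with a diazo compound. That barrier should lie above the one for an activated dipolarophile.

Turning to the bonds, the forecaster assumed concerted but asynchronous bond formation. It pictured C2 as the nucleophilic end of the diazo compound. It pictured C3 as the less hindered and more electrophilic end of the alkyne, though it was probably mistaken about the polarity, since an alkyl group usually makes the terminal carbon the more nucleophilic end. On the forecaster's picture, C2-C3 should therefore be the more advanced bond. N5-C7 should be held back by the neopentyl group and by a weaker nitrogen-carbon interaction. Both lengths should stay long compared with the final single bonds. The forecaster expected a fairly exothermic ring closure. It concluded that the transition state should be early.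

The calculation takes up the same questions in turn: the energy of the step, the lengths of the two new bonds, and the state of the bonding at the saddle point. Unless something else is named, an energy here is a free energy (low modes after Grimme, 1 atm) at ωB97M-V/def2-TZVP on geometries from B3LYP-D3(BJ)/def2-SVP in the gas phase and a barrier is counted from the complex of the two partners. The frontier orbitals start from the HOMO of partner A at -5.7 eV at B3LYP-D3(BJ)/def2-SVP and the LUMO of partner A at -1.2 eV at B3LYP-D3(BJ)/def2-SVP. Across from them stand the HOMO of partner B at -7.3 eV at B3LYP-D3(BJ)/def2-SVP and the LUMO of partner B at 0.9 eV at B3LYP-D3(BJ)/def2-SVP. The gap from the HOMO of partner B to the LUMO of partner A at B3LYP-D3(BJ)/def2-SVP, 6.1 eV, is smaller than the gap from the HOMO of partner A to the LUMO of partner B at B3LYP-D3(BJ)/def2-SVP, 6.6 eV. The path has a single stage. Its climb comes out as a 20.7 kcal/mol barrier above the complex of the two partners, in free energy (low modes after Grimme, 1 atm) at ωB97M-V/def2-TZVP//B3LYP-D3(BJ)/def2-SVP in the gas phase. The blind forecast of 22.0 kcal/mol for the barrier in free energy (low modes after Grimme, 1 atm) above the complex of the two partners at ωB97M-V/def2-TZVP//B3LYP-D3(BJ)/def2-SVP in the gas phase turned out 1.3 kcal/mol too high, which counts as a hit. Across the whole step the calculation gives a reaction energy of -45.6 kcal/mol between the minima at the two ends of the path, in free energy (low modes after Grimme, 1 atm) at ωB97M-V/def2-TZVP//B3LYP-D3(BJ)/def2-SVP in the gas phase.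

Now the geometry of the saddle point. The optimised structure has C2-C3 measuring 2.23 Å at the transition state. The forecast of 2.22 Å for C2-C3 turned out 0.01 Å too short, which counts as a hit. On the nitrogen side the same structure has N5-C7 measuring 2.40 Å. The forecast of 2.50 Å for N5-C7 turned out 0.10 Å too long, which counts as a hit. The closed ring has C2-C3 measuring 1.49 Å at the product end of the path and N5-C7 measuring 1.45 Å.

The bonding comes next. The charges are IAO charges and the bond orders are of Wiberg's kind, in the IAO basis, at B3LYP-D3(BJ)/def2-SVP. The two new contacts carry a C2-C3 bond order of 0.30 at the transition state and an N5-C7 bond order of 0.22. The bonds already present in the partners show a C2-N6 bond order of 1.31, a C3-C7 bond order of 2.57 and an N6-N5 bond order of 2.28. Between the two partners, partner A has given up 0.10 e of charge at the transition state, and partner B has taken up 0.10 e of charge at the transition state. The alkyne carbons start from C3 with a charge of -0.26 e at the reactant end of the path and arrive at C3 with a charge of -0.27 e at the transition state. The other one starts from C7 with a charge of -0.02 e at the reactant end of the path and arrives at C7 with a charge of -0.06 e at the transition state.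

How far have the bonds come? C2-C3 has made 30% of its change in bond order, and N5-C7 has made 21% of its change in bond order. On average the two forming bonds stand at 25% of their change in bond order, with a synchronicity of 0.82 at the transition state. The blind forecast that the transition state would be early holds: this is an early transition state.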